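Which groups sit on or next to the reacting atoms in `C1CC1[N+:1](=[CH2:2])[O-:8].CC/[CH:3]=[CH:7]/C=O>>CC[C@H:3]1[CH2:2][N:1](C2CC2)[O:8][C@@H:7]1C=O`? The step drawn here, read from left to right, is a 1,3-dipolar cycloaddition of a nitrone to an alkene.

What does the nitrone carry? N1 bears a cyclopropyl group, a ring of three carbons joined to nitrogen through one of them. C2 is a methylene end with two hydrogens, double-bonded to N1. O8 is bonded to N1 alone. As drawn, N1 has a positive formal charge and O8 a negative one.

What does the alkene carry? C3 bears an ethyl group and one hydrogen. C7 bears a formyl group and one hydrogen. These two groups are drawn trans across the double bond between C3 and C7. The carbon-oxygen double bond of the formyl group stands next to C7 and is drawn unchanged on both sides of the arrow.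

Which bonds change? Two bonds form. The new bond C2-C3 joins the methylene end of the nitrone to the ethyl-bearing carbon of the alkene. The new bond O8-C7 joins the oxygen of the nitrone to the formyl-bearing carbon. C2-N1 drops to a single bond, and C3-C7 drops to a single bond.

What shape do the reacting atoms take at the saddle point? In the calculation they form a ring of five atoms, and the arrangement is endo, with the carbonyl of the formyl group s-cis to the reacting double bond C3-C7.

What is new in the product? It has a ring of five atoms, with nitrogen and oxygen adjacent, and no formal charges. C3 and C7 are now stereocentres.

Counted from the separated molecules: electronic energies, gas phase, geometries from B3LYP-D3(BJ)/def2-SVP throughout. At B3LYP-D3(BJ)/def2-SVP this step's barrier is 6.3 kcal/mol, at ωB97M-V/def2-TZVP 12.8 kcal/mol: a move by +6.5 kcal/mol. Over 299 steps of the class, computed alike, that change has a median of +5.3 kcal/mol; its middle eight tenths run from +4.1 kcal/mol to +6.8 kcal/mol: this step lies inside that span. For a next step of this class computed alike: add the class's median to the barrier at B3LYP-D3(BJ)/def2-SVP and allow for 1.5 kcal/mol: in eight of ten or more of these steps the sum lay that near the barrier at ωB97M-V/def2-TZVP. On this step itself 6.3 kcal/mol with the median added gives 11.6 kcal/mol, 1.2 kcal/mol from the 12.8 kcal/mol at ωB97M-V/def2-TZVP: within that allowance; with nothing added the two barriers lie 6.5 kcal/mol apart; this step is itself among the 299 steps counted.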